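`Cl/[CH:9]=[CH:7]\[CH:3]=[CH2:4].C[C:1]#[C:6]C#N>>C[C:1]1=[C:6](C#N)[CH2:4][CH:3]=[CH:7][C@@H:9]1Cl`

`CO/[CH:9]=[CH:7]\[CH:3]=[CH2:4].C[C:1]#[C:6]C#N>>CO[C@H:9]1[CH:7]=[CH:3][CH2:4][C:6](C#N)=[C:1]1C`

Each of the two reactions drawn here, read from left to right, is a Diels-Alder reaction with an alkyne as the dienophile.

Both the chloro member and the methoxy member use the same alkyne, a small building block with a methyl group on C1 and a cyano group on C6. Both also share the same four-carbon diene backbone, running C4, C3, C7, C9, with C4 as a methylene end. In both reactions two bonds form: C4-C6 and C9-C1. The two alkyne carbons bridge the two ends of the diene. Nothing leaves either molecule, and every atom of the starting materials ends up in the product. Inside the backbone the double bonds shift: C4-C3 drops to a single bond, C7-C9 drops to a single bond, and C3-C7 rises to a double bond. The alkyne's C6-C1 goes from triple to double. The one thing changed is the group on C9: a chlorine atom in the chloro member, and a methoxy group, bound through its oxygen, in the methoxy member. That group sits directly on a carbon that gains a new bond. The products are six-membered rings of C1, C6, C4, C3, C7 and C9. The methyl group stays on C1, the cyano group stays on C6, C4 is a ring methylene, and C9 holds one hydrogen and the chlorine or the methoxy group.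

Every barrier below is an electronic energy in the gas phase; the geometries come from B3LYP-D3(BJ)/def2-SVP for both levels; two barriers that lie 1.0 kcal/mol or less apart count as too close to call; both members' barriers are counted from the separated molecules. For the chloro member the barrier at B3LYP-D3(BJ)/def2-SVP is 23.1 kcal/mol, for the methoxy member it is 20.1 kcal/mol; the methoxy member's is the lower by 3.0 kcal/mol. The chloro member comes to a barrier of 25.9 kcal/mol at B3LYP-D3(BJ)/def2-TZVP, the methoxy member to one of 22.8 kcal/mol: the methoxy member has the lower barrier, by 3.1 kcal/mol. The change from B3LYP-D3(BJ)/def2-SVP to B3LYP-D3(BJ)/def2-TZVP moves the chloro member's barrier by +2.8 kcal/mol and the methoxy member's by +2.7 kcal/mol; the methoxy member's barrier less the chloro member's makes a gap of -3.0 kcal/mol before the change and of -3.1 kcal/mol after, a move of 0.1 kcal/mol. Among 215 counted pairs that 239 reactions of the class form, 2.5 kcal/mol is the median size of a barrier's move and 0.2 kcal/mol that of a gap's; eight of ten gaps move by 0.5 kcal/mol or less; the order that is called at B3LYP-D3(BJ)/def2-SVP, in 138 pairs, stands at B3LYP-D3(BJ)/def2-TZVP in 124, is turned round in none and is too close to call in 14; the class's count takes in this pair too. When a further pair of the class is taken up, the gap at B3LYP-D3(BJ)/def2-TZVP is estimated as the gap at B3LYP-D3(BJ)/def2-SVP, plus or minus 0.5 kcal/mol in eight cases of ten; the barriers themselves move at least twice as far: 2.5 kcal/mol in the median against 0.2 kcal/mol; none of these numbers says how accurate either level is. Here the gap moves by 0.1 kcal/mol, which is within the allowance of 0.5 kcal/mol; the pair's order holds: the methoxy member has the lower barrier at B3LYP-D3(BJ)/def2-SVP and at B3LYP-D3(BJ)/def2-TZVP.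

How often such an estimate holds was counted on some computed cases of the class; for further cases it may hold less often.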